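Start with the groups on the reacting atoms, and read them off `CC(=O)[N-:9][N+:5](C)=[CH2:7].C[C:1]#[CH:2]>>CC(=O)[N:9]1[N:5](C)[CH2:7][C:1](C)=[CH:2]1`. The step drawn here, read from left to right, is a 1,3-dipolar cycloaddition of an azomethine imine to an alkyne. Take the azomethine imine, `[CH2:7]=[N+:5](C)[N-:9]C(C)=O`, and begin at N9. What does N9 carry? An acetyl group, and N9 bears the negative formal charge. N9 is bonded to N5, which bears the positive formal charge and carries a methyl group. N5 is double-bonded to C7, a methylene end with two hydrogens and no other group. So the three reacting atoms of this molecule run in a chain, N9, N5, C7, with a formal charge on each of the two nitrogens. Now the partner, propyne, `[CH:2]#[C:1]C`. What sits on its two reacting atoms? C1 carries a methyl group, C2 carries one hydrogen, and a triple bond joins them. The two ends of the alkyne differ, and so do the two ends of the chain. Which end bonds to which? The labels tell you. C7-C1 forms, joining the methylene carbon to the carbon with the methyl group. N9-C2 forms, joining the nitrogen with the acetyl group to the terminal carbon of the alkyne. In the same step, C7-N5 drops to a single bond and C1-C2 drops to a double bond. What is new in the product, `CC(=O)N1C=C(C)CN1C`? A five-membered ring has closed, holding two nitrogens and three carbons. The formal charges of the two nitrogens are gone, and the double bond of the ring stands between the carbon with the methyl group and the carbon bound to the nitrogen with the acetyl group.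

Barriers from the separated molecules, in electronic energy, in the gas phase, on geometries optimised at B3LYP-D3(BJ)/def2-SVP. This step's barrier reads 16.3 kcal/mol at B3LYP/def2-SVP and 8.7 kcal/mol at B3LYP-D3(BJ)/def2-SVP, a move by -7.6 kcal/mol. For that change the class's median is -7.6 kcal/mol over 53 steps computed alike; eight of ten lie between -9.3 kcal/mol and -6.8 kcal/mol; this step lies inside that span. Add the class's median to a barrier at B3LYP/def2-SVP: in eight of ten or more of these steps the sum lay within 1.7 kcal/mol of the barrier at B3LYP-D3(BJ)/def2-SVP; on a next step of the class allow for as much. Held against this step: the sum, 8.7 kcal/mol, lies 0.0 kcal/mol from the barrier at B3LYP-D3(BJ)/def2-SVP, 8.7 kcal/mol: inside the allowance.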